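`C[CH3:9].C/C(N)=[N:2]\[CH:5]=O`

The ring comes first. At the saddle point, four atoms form it: C9, H9, N2 and C5. I read the bonds off the structures. In `C[CH3:9]`, C9 carries H9. In `C/C(N)=[N:2]\[CH:5]=O`, N2 carries the formyl carbon C5. C9-H9 breaks. C5-N2 breaks. C9-C5 forms. N2-H9 forms. The hydrogen ends on nitrogen and the formyl group ends on carbon. That gives `[H]/N=C(/C)N` and `CCC=O`.

Now the geometry. The saddle point and the minima on both sides were optimised at B3LYP-D3(BJ)/def2-SVP. That is the geometry's own level. I have two other levels, B3LYP/def2-SVP and ωB97M-V/def2-TZVP, and each is a single point on those structures. I take them in that order: the same basis set comes first, then another functional with another basis set.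

I have three questions. What does each other level do to the barrier? How high is the barrier at each level? What does the reaction energy come to at each?

I need my convention before I touch an energy. Unless something else is named, an energy here is an electronic energy at B3LYP-D3(BJ)/def2-SVP in the gas phase, and a barrier is counted from the separated molecules.

I start with the shifts. In electronic energy in the gas phase, the change from B3LYP-D3(BJ)/def2-SVP to B3LYP/def2-SVP//B3LYP-D3(BJ)/def2-SVP raises the barrier, counted from the separated molecules, by 4.5 kcal/mol. I move on to the remaining level. In electronic energy in the gas phase, the change from B3LYP-D3(BJ)/def2-SVP to ωB97M-V/def2-TZVP//B3LYP-D3(BJ)/def2-SVP raises the barrier, counted from the separated molecules, by 8.6 kcal/mol.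

Now I write down the barriers themselves, starting from the geometry's own level. With the saddle point and the minima on both sides kept as optimised at B3LYP-D3(BJ)/def2-SVP, the barrier in electronic energy above the separated molecules in the gas phase comes to 65.9 kcal/mol at B3LYP-D3(BJ)/def2-SVP, 70.3 kcal/mol at B3LYP/def2-SVP and 74.5 kcal/mol at ωB97M-V/def2-TZVP.

The last question concerns the two sides of the reaction, the reactants and the products as separate molecules. I keep the same order of levels. The calculation has a reaction energy of 12.4 kcal/mol in electronic energy between the separate, relaxed molecules of the two sides at B3LYP-D3(BJ)/def2-SVP in the gas phase. Next comes a reaction energy of 12.1 kcal/mol in electronic energy between the separate, relaxed molecules of the two sides at B3LYP/def2-SVP//B3LYP-D3(BJ)/def2-SVP in the gas phase. The third entry is a reaction energy of 8.9 kcal/mol in electronic energy between the separate, relaxed molecules of the two sides at ωB97M-V/def2-TZVP//B3LYP-D3(BJ)/def2-SVP in the gas phase.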